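What actually happens along `CO[C:3]1=[CH:8][S:4][C@H:2]1C>>CO/[C:3]([CH:8]=[S:4])=[CH:2]\C`, and how high does the path climb?

Begin with the groups on the drawn ring. C3 carries a methoxy group and is double-bonded to C8. C8 carries one hydrogen and is joined to S4. C2 carries a methyl group and one hydrogen, and it links S4 back to C3, which closes a four-membered ring.

The step drawn here, read from left to right, is a four-electron ring opening of a 2H-thiete.

Now compare the two sides. S4-C2 breaks, and that is the one bond that goes entirely. In the drawn product, S4-C8 rises to a double bond, C3-C2 rises to a double bond, and C8-C3 drops to a single bond. The methoxy group and the methyl group stay on their carbons. That leaves some open questions. How long is the breaking bond at the transition state? How far has it gone? Where do the three neighbouring bonds stand at that point? What happens to the charges on its two ends?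

For the terms that come next, by bond order is meant the Wiberg bond order in the IAO basis, by charge the IAO charge, at B3LYP-D3(BJ)/def2-SVP.

The calculation has S4-C2 at 1.89 Å at the reactant end of the path and S4-C2 at 2.49 Å at the transition state. In bond order, S4-C2 stands at 47% of its change in bond order, with a bond order of 0.57 for S4-C2. The neighbouring bonds show a bond order of 1.34 for S4-C8, a bond order of 1.24 for C3-C2 and a bond order of 1.51 for C8-C3. This is a central transition state, and along the path the bonds change in one stage.

On the sulfur end of the breaking bond, the charges are 0.07 e on S4 at the reactant end of the path and -0.07 e on S4 at the transition state. On the carbon end, they are -0.14 e on C2 at the reactant end of the path and -0.05 e on C2 at the transition state.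

That leaves the energies: how high is this point, and where does the step end? Note the convention: unless something else is named, an energy here is an electronic energy at ωB97M-V/def2-TZVP on geometries from B3LYP-D3(BJ)/def2-SVP in the gas phase and a barrier is counted from the reactant at its lowest located minimum. The climb comes out as a 30.4 kcal/mol barrier in electronic energy above the reactant at its lowest located minimum at ωB97M-V/def2-TZVP//B3LYP-D3(BJ)/def2-SVP in the gas phase. The step closes with a reaction energy that comes to 0.6 kcal/mol in electronic energy between the reactant and the product, each at its lowest located minimum at ωB97M-V/def2-TZVP//B3LYP-D3(BJ)/def2-SVP in the gas phase.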